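On the left of the arrow, `COc1ccccc1[C-:4]([CH:2]=[CH2:3])[N+:5]#[C:9]C` has a carbon, C4, that bears the formal negative charge and three substituents: an aryl ring with a methoxy group ortho to the point of attachment, a vinyl group made up of C2 and C3, and N5, which bears the formal positive charge. N5 is joined by a triple bond to C9, and C9 carries a methyl group. On the right of the arrow stands `COc1ccccc1[C:4]1=[CH:2][CH2:3][C:9](C)=[N:5]1`. As drawn, from left to right, this step is a 1,5-electrocyclisation of a C-vinyl nitrile ylide. The reactant is an open chain with no ring other than the aryl ring. C9-C3 is the new bond, and it closes a five-membered ring of C4, C2, C3, C9 and N5. C3 is a terminal methylene in the reactant; in the product it is a ring methylene bonded to C2 and C9. No bond is gone in the drawing. C2-C3 drops to a single bond, and C4-C2 rises to a double bond. C9-N5, a triple bond in the reactant, is a double bond in the product. The product bears no formal charges, and the aryl-bearing C4 lies in the ring between N5 and C2. The comparison is of electronic energies in the gas phase; each reaction energy is taken between the reactant and the product, each at its lowest located minimum; only the level of the energy changes: the geometries are those of B3LYP-D3(BJ)/def2-SVP. From B3LYP-D3(BJ)/def2-SVP to ωB97M-V/def2-TZVP this step's reaction energy goes from -44.6 kcal/mol to -53.3 kcal/mol, a shift of -8.7 kcal/mol. Over 99 counted steps of this class, the median shift is -8.9 kcal/mol and eight of ten fall between -9.8 kcal/mol and -7.5 kcal/mol; this step is among those counted and lies inside that span. Given a further step of the class, take 8.9 kcal/mol off the value at B3LYP-D3(BJ)/def2-SVP, and the result estimates its reaction energy at ωB97M-V/def2-TZVP, allowing 1.4 kcal/mol, as far as that span reaches from the median; the margin is on the shift between the two levels alone, not on how accurate either level is. Applied to this step, the rule turns -44.6 kcal/mol into -53.5 kcal/mol (less 8.9 kcal/mol); the calculation at ωB97M-V/def2-TZVP has -53.3 kcal/mol, a gap of 0.2 kcal/mol, inside the margin.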